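`C[Si](C)(C)C[N+:6]([CH-:4][CH:3]=[CH2:7])=[CH2:1]`

A trimethylsilylmethyl group sits on N6, the one nitrogen in the reaction as drawn: `C[Si](C)(C)C[N+:6]([CH-:4][CH:3]=[CH2:7])=[CH2:1]>>C[Si](C)(C)C[N:6]1[CH:4]=[CH:3][CH2:7][CH2:1]1`.

As drawn, from left to right, this step is a 1,5-electrocyclisation of a C-vinyl azomethine ylide.

What does each atom of the reactant carry? N6 bears a formal positive charge and has three neighbours: the carbon of the trimethylsilylmethyl group, C1 and C4. C1 is a bare methylene end, double-bonded to N6, with two hydrogens and no other group. C4 bears a formal negative charge and one hydrogen, and it links N6 to the vinyl group. That vinyl group is made of C3 and C7: C3 carries one hydrogen, and C7 is another methylene end, double-bonded to C3. The five atoms C1, N6, C4, C3 and C7 thus make an open chain with a methylene carbon at each end.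

Which bonds change? The two methylene ends meet: C1-C7 forms. It is the one bond that forms, and none breaks. C4-C3 rises to a double bond. N6-C1 drops to a single bond. C3-C7 drops to a single bond.

Does the silicon group take part? The silicon stands one carbon away from N6, and no bond of the trimethylsilylmethyl group changes.

What is new in the product? The product `C[Si](C)(C)C[N:6]1[CH:4]=[CH:3][CH2:7][CH2:1]1` holds a five-membered ring with the nitrogen in it. Both formal charges are gone: N6 now has three single bonds, C1 and C7 are ring methylene carbons bonded to each other, and C4 and C3 share the one double bond of the ring.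

Electronic energies in the gas phase, barriers from the reactant at its lowest located minimum; both levels on geometries from B3LYP-D3(BJ)/def2-SVP.

This step's barrier is 12.1 kcal/mol at B3LYP-D3(BJ)/def2-SVP and 12.9 kcal/mol at B3LYP-D3(BJ)/def2-TZVP: it moves by +0.8 kcal/mol.

Over 93 steps of the class, computed alike, that change has a median of +0.5 kcal/mol; its middle eight tenths run from +0.3 kcal/mol to +1.0 kcal/mol: this step lies inside that span.

The class's median move, +0.5 kcal/mol, is small: what counts on a next step of this class computed alike is the allowance: the barrier at B3LYP-D3(BJ)/def2-SVP with the median added came within 0.5 kcal/mol of the barrier at B3LYP-D3(BJ)/def2-TZVP in eight of ten or more of these steps.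

On this step itself 12.1 kcal/mol with the median added gives 12.6 kcal/mol, 0.3 kcal/mol from the 12.9 kcal/mol at B3LYP-D3(BJ)/def2-TZVP: within that allowance; with nothing added the two barriers lie 0.8 kcal/mol apart; this step is one of the 93 steps counted.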